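Let us put one molecule on the board, `CC/[CH:6]=[CH:7]/[O:2][CH2:5][CH:8]=[CH2:4]`, and draw two paths out of it. Both paths start from this structure and end at the same product, `C=CC[C@@H](C=O)CC`, and the change on each is `CC/[CH:6]=[CH:7]/[O:2][CH2:5][CH:8]=[CH2:4]>>CC[C@@H:6]([CH2:4][CH:8]=[CH2:5])[CH:7]=[O:2]`.

We read along the chain. C6 is double-bonded to C7, C7 is joined to O2, O2 to C5, C5 to C8, and C8 is double-bonded to C4. An ethyl group hangs on C6. In the product, C6 carries that ethyl group, the carbon chain that runs through C4 and C8 to C5, and an aldehyde group made of C7 and O2.

Now for the bonds. C6-C4 forms. O2-C5 breaks. C7-O2 rises to a double bond, and C5-C8 rises to a double bond. C6-C7 drops to a single bond, and C8-C4 drops to a single bond. Let us mark all six on the drawing, since this one list belongs to both paths.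

The fork, then, lies in the name of each path and lies nowhere in its bonds. The reacting atoms form a ring of six atoms at the transition state, and this ring is a boat on one path and a chair on the other. That leaves us with plain questions. What do the two transition states look like? How high is the barrier on each path? And which feature of the geometry, if any, goes along with those barriers?

Take the boat path. The optimised structure has C6-C4 at 2.44 Å and O2-C5 at 1.98 Å at the boat transition state. Beside the lengths we want a second measure: the bond orders are of Wiberg's kind, in the IAO basis, at B3LYP-D3(BJ)/def2-SVP. How far have the forming and breaking bonds come at this saddle point? On average the two forming and breaking bonds stand at 44% of their change in bond order at the boat transition state. Which of the two has moved on further? O2-C5 is further along than C6-C4 at the boat transition state.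

We now put the same questions to the chair path. In the calculation we find C6-C4 at 2.35 Å and O2-C5 at 1.92 Å at the chair transition state. On average the two forming and breaking bonds stand at 42% of their change in bond order. As for the two changing bonds on this path, at the chair transition state, C6-C4 is less advanced than O2-C5. Where do the two saddle points stand along their paths? The transition state is central in both paths.

Time to write heights on the board, and we begin with the convention: unless something else is named, an energy here is an electronic energy at ωB97M-V/def2-TZVP on geometries from B3LYP-D3(BJ)/def2-SVP in the gas phase, and a barrier is counted from the reactant at its lowest located minimum. In the calculation, from the chair path to the boat path the barrier in electronic energy above the reactant at its lowest located minimum at ωB97M-V/def2-TZVP//B3LYP-D3(BJ)/def2-SVP in the gas phase goes up by 5.3 kcal/mol, from 32.1 kcal/mol to 37.4 kcal/mol. On the fork itself, the chair path is favoured over the boat path, of the paths computed. We can write a second pair of barriers beside these: the barrier in electronic energy above the reactant at its lowest located minimum at B3LYP-D3(BJ)/def2-SVP in the gas phase on the chair path, 27.3 kcal/mol, is lower than that on the boat path, 31.2 kcal/mol. And what about the far side of the two paths, where the same product waits? Here the calculation has the reaction energy in electronic energy between the separate, relaxed molecules of the two sides at ωB97M-V/def2-TZVP//B3LYP-D3(BJ)/def2-SVP in the gas phase on the chair path, -17.7 kcal/mol, and that on the boat path, -17.7 kcal/mol, are about the same.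

What sets the two transition states apart? We go through the geometry one question at a time, and we begin with the bond that breaks. O2-C5 at the chair transition state, 1.92 Å, is shorter than that bond at the boat transition state, 1.98 Å. Next we take the mean progress of the two bonds, the measure we wrote down for each path. The mean share of their change in bond order that the two forming and breaking bonds have made at the chair transition state, 42%, and that at the boat transition state, 44%, are about the same. And how do the two saddle points compare in synchronicity? The synchronicity at the boat transition state, 0.64, is smaller than that at the chair transition state, 0.73.

One bond remains on our list, the one that forms. C6-C4 at the boat transition state, 2.44 Å, is longer than that bond at the chair transition state, 2.35 Å. Does the C6-C4 distance at the transition state go along with the barrier in this pair?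

In this pair the lower barrier in electronic energy above the reactant at its lowest located minimum at ωB97M-V/def2-TZVP//B3LYP-D3(BJ)/def2-SVP in the gas phase goes with the shorter C6-C4 distance at the transition state.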